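The forecaster saw the structures and the bonds that change, and it saw no computed number. The step as drawn is `CCC(=O)[C:6](=[CH2:5])[CH2:2][S:3][C:4]#[N:8]>>CCC(=O)[C:6]([CH2:5][N:8]=[C:4]=[S:3])=[CH2:2]`. As drawn, from left to right, this step is a [3,3]-sigmatropic rearrangement of an allylic cyanate or thiocyanate to an isocyanate or isothiocyanate.

In the reactant, S3 is bonded to the methylene carbon C2 and to C4, the carbon of the cyano group, whose other end is N8. C2 is bonded to C6, C6 carries the propanoyl group, and C6 is doubly bonded to the terminal methylene carbon C5. In the product, N8 is bonded to C5, and C2 has become the terminal methylene carbon. So N8-C5 forms and S3-C2 breaks. In the carbon chain, C6-C5 drops to a single bond and C2-C6 rises to a double bond. In the thiocyanate unit, C4-S3 rises to a double bond, and N8-C4 goes from triple to double as drawn. At the transition state the reacting atoms S3, C2, C6, C5, N8 and C4 form a ring of six atoms.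

The forecaster reasoned that no charges would need to separate along the way. It judged that the propanoyl group on C6 would conjugate with the alkene at both ends of the path and that its mild pull on the allyl system would roughly cancel. The forecaster argued that the isothiocyanate linkage should be the stabler one, so the step should run downhill and the transition state should not lie late. It reasoned that the sulfur-carbon bond would be long and weak and that the nitrogen-carbon bond would be short and strong. From this one would expect an asynchronous transition state, with S3-C2 stretched beyond its normal length and N8-C5 still some way off. The forecaster assumed that the cyclic arrangement would carry an entropy cost, and it reasoned that the barrier in free energy should include that cost. It judged that the transition state would be best described as central.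

The energies come next. Here the level is M06-2X/def2-TZVP//B3LYP-D3(BJ)/def2-SVP in the gas phase, energies are told in free energy (harmonic, 1 M) and a barrier is measured from the reactant at its lowest located minimum, save where something else is named. For the climb to the transition state the calculation arrives at a barrier that comes to 29.2 kcal/mol above the reactant at its lowest located minimum, in free energy (harmonic, 1 M) at M06-2X/def2-TZVP//B3LYP-D3(BJ)/def2-SVP in the gas phase. The blind forecast of 27.0 kcal/mol for the barrier in free energy (harmonic, 1 M) above the reactant at its lowest located minimum at M06-2X/def2-TZVP//B3LYP-D3(BJ)/def2-SVP in the gas phase turned out 2.2 kcal/mol too low. Across the whole step the calculation finds a reaction energy that comes to -5.4 kcal/mol between the reactant and the product, each at its lowest located minimum, in free energy (harmonic, 1 M) at M06-2X/def2-TZVP//B3LYP-D3(BJ)/def2-SVP in the gas phase.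

Geometry follows, beginning with the bond that breaks. The reactant has S3-C2 measuring 1.87 Å at the reactant end of the path, and the optimised structure has S3-C2 measuring 2.55 Å at the transition state. The forecast of 2.50 Å for S3-C2 turned out 0.05 Å too short, which counts as a hit. On the nitrogen side, the product carries N8-C5 measuring 1.43 Å at the product end of the path, while the computed saddle structure shows N8-C5 measuring 2.07 Å at the transition state. The forecast of 2.20 Å for N8-C5 turned out 0.13 Å too long, which counts as a hit.

Charges are IAO charges and bond orders are Wiberg bond orders in the IAO basis, at B3LYP-D3(BJ)/def2-SVP. The two drawn bonds show a bond order of 0.36 for N8-C5 at the transition state and a bond order of 0.35 for S3-C2. N8-C5 has made 36% of its change in bond order, and S3-C2 has made 63% of its change in bond order. On average the two forming and breaking bonds stand at 49% of their change in bond order. At the transition state, S3-C2 is further along than N8-C5. Within the thiocyanate unit the calculation has a bond order of 1.53 for C4-S3 at the transition state and a bond order of 2.37 for N8-C4. Along the carbon chain stand a bond order of 1.47 for C2-C6 and a bond order of 1.38 for C6-C5.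

The charges on the heteroatoms come as pairs. Sulfur appears as S3 with a charge of 0.24 e at the reactant end of the path beside S3 with a charge of 0.03 e at the transition state. For nitrogen the pair is N8 with a charge of -0.24 e at the reactant end of the path beside N8 with a charge of -0.30 e at the transition state. The path has a single stage. On the overall position of the saddle point, the blind forecast that the transition state would be central holds: the transition state is central.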